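`C[C@H:5]1[O:3][C:8](=O)[CH2:6][CH:7]=[C:9]1C(=O)C(F)(F)F`

Notes to self on this ring. The reactant is a six-membered ring. C5 carries a methyl group and a hydrogen, and it is bonded to the ring oxygen O3 and to C9. C9 carries the trifluoroacetyl group and forms the ring double bond with C7. O3 is joined to the carbonyl carbon C8, C8 to the methylene carbon C6, and C6 closes back to C7.

The step as drawn: `C[C@H:5]1[O:3][C:8](=O)[CH2:6][CH:7]=[C:9]1C(=O)C(F)(F)F>>C/[CH:5]=[C:9](\C(=O)C(F)(F)F)[CH:7]=[CH2:6].O=[C:8]=[O:3]`. As drawn, from left to right, this step is a retro-hetero-Diels-Alder loss of carbon dioxide from a 3,6-dihydro-2-pyranone to a diene.

Reading the two sides against each other, C6-C8 and C5-O3 break. C6-C7 rises to a double bond, C9-C5 rises to a double bond, O3-C8 rises to a double bond, and C7-C9 drops to a single bond. On the product side C5, C9, C7 and C6 stay as a chain, with the methyl group still on C5 and the trifluoroacetyl group still on C9, while O3 and C8 leave as carbon dioxide.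

Before any number, here is what a forecaster expected from the structures. The forecaster reasoned that one cyclic transition state would carry all of these changes, so the path should run in one stage. The forecaster argued that the two breaking bonds need not go in step. The methyl group on C5 should stabilize positive character as the carbon-oxygen bond stretches, and the carboxyl unit around O3 should accept electron density comfortably. The forecaster reasoned that the trifluoroacetyl group on C9 would pull density out of the forming allylic system, and that C6-C8 would be less willing to loosen early. C5-O3 was thought to change before C6-C8. For the height, the forecaster pictured two strong ring bonds stretching before the conjugation of the diene and the new carbon-oxygen pi bond would pay anything back. The forecaster expected the barrier to carry that cost. The forecaster judged the reaction to be roughly thermoneutral on the electronic surface, so the transition state should sit near the middle of the path, with both bonds stretched.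

Now the calculation. Barriers are counted from the minimum at the reactant end of the path; unless something else is named they are given in electronic energy, in the gas phase, at B3LYP-D3(BJ)/def2-SVP. Bond orders are Wiberg bond orders in the IAO basis.

On the way up, the things to look at are the lengths of the two ring bonds and the bond order each has left. At 24% of the stretch of the path in which the bonds change the electronic energy at B3LYP-D3(BJ)/def2-SVP in the gas phase is 26.1 kcal/mol above the minimum at the reactant end of the path, with C6-C8 at 1.59 Å (bond order 0.87), C5-O3 at 1.85 Å (0.67).

Where does the transition state lie? The transition state comes at 54% of the stretch of the path in which the bonds change. What do the two ring bonds look like there? At 54% of the stretch of the path in which the bonds change the electronic energy at B3LYP-D3(BJ)/def2-SVP in the gas phase is 38.1 kcal/mol above the minimum at the reactant end of the path, with C6-C8 at 1.87 Å (bond order 0.51), C5-O3 at 2.12 Å (0.29). The blind forecast that the transition state would be central holds: judged by how far the bond changes have come, the transition state is central.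

How high is that saddle point? It carries a barrier of 38.1 kcal/mol in electronic energy above the minimum at the reactant end of the path at B3LYP-D3(BJ)/def2-SVP in the gas phase. Beside that stands a barrier of 43.7 kcal/mol in electronic energy above the minimum at the reactant end of the path at ωB97M-V/def2-TZVP//B3LYP-D3(BJ)/def2-SVP in the gas phase. The blind forecast of 35.0 kcal/mol for the barrier in electronic energy above the minimum at the reactant end of the path at B3LYP-D3(BJ)/def2-SVP in the gas phase came out 3.1 kcal/mol too low.

Do the two ring bonds change together or one after the other? C5-O3 reaches half of its change at 42% of the stretch of the path in which the bonds change, and C6-C8 reaches half of its change at 56% of that stretch. At the transition state, C5-O3 is further along than C6-C8. The blind forecast that C5-O3 would change before C6-C8 along the path has the numbers leaning its way: they put C5-O3 ahead, though not by enough on every measure for a firm call.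

Now the shape of the whole path: the forecast that the path would run in one stage holds: the path has a single stage.

Past the saddle point, the same two ring bonds are worth one more look, at the close of the stretch where the bonds change. At 99% of the stretch of the path in which the bonds change the electronic energy at B3LYP-D3(BJ)/def2-SVP in the gas phase is 20.8 kcal/mol above the minimum at the reactant end of the path, with C6-C8 at 2.44 Å (bond order 0.07), C5-O3 at 2.37 Å (0.04). At 99% of that stretch the path is not yet at its end: the energy there lies 16.0 kcal/mol above the minimum at the product end of the path. The calculation gives a reaction energy in electronic energy between the minima at the two ends of the path at B3LYP-D3(BJ)/def2-SVP in the gas phase that comes to 4.8 kcal/mol.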